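Groups at the reacting atoms as drawn in `[CH:4]#[N+:6][CH2-:2].C[C:1](C)=[CH:3]C#N>>C[C:1]1(C)[CH2:2][N:6]=[CH:4][C@@H:3]1C#N`: C1 carries two methyl groups, C3 carries one hydrogen and a cyano group, C2 carries two hydrogens, and C4 carries one hydrogen.

The step drawn here, read from left to right, is a 1,3-dipolar cycloaddition of a nitrile ylide to an alkene.

The ylide is `[CH:4]#[N+:6][CH2-:2]`, a chain of three heavy atoms with N6 in the middle, C4 at one end and C2 at the other. As drawn, C4 is triply bonded to N6, N6 has the formal plus charge and C2 has the formal minus charge. Neither end of the chain bears anything beyond hydrogen. The alkene is `C[C:1](C)=[CH:3]C#N`, and its double bond joins C1 to C3. The two alkene carbons are substituted differently: C1 has no hydrogen and bears both methyl groups, while C3 has the cyano group beside its hydrogen. No bond inside the methyl groups or the cyano group changes in this step.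

Two bonds form, and no bond breaks. C4-C3 forms between the hydrogen-bearing end of the ylide and the alkene carbon with the cyano group. C2-C1 forms between the methylene end of the ylide and the alkene carbon with the two methyl groups. C3-C1 drops to a single bond.

The product, `C[C:1]1(C)[CH2:2][N:6]=[CH:4][C@@H:3]1C#N`, has a new five-membered ring made of C1, C2, N6, C4 and C3, and it has no formal charges. N6 now has a double bond to C4, C1 is a quaternary ring carbon, and C3 is drawn as a stereocentre bearing the cyano group.

Barriers from the separated molecules, in electronic energy, in the gas phase, on geometries optimised at B3LYP-D3(BJ)/def2-SVP.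

The barrier of this step: 6.0 kcal/mol at B3LYP-D3(BJ)/def2-SVP; 7.8 kcal/mol at B3LYP-D3(BJ)/def2-TZVP; the move, +1.8 kcal/mol.

For that change the class's median is +1.8 kcal/mol over 104 steps computed alike; eight of ten lie between +1.4 kcal/mol and +2.2 kcal/mol; this step lies inside that span.

In eight of ten or more of these steps the class's median, added to the barrier at B3LYP-D3(BJ)/def2-SVP, gave the barrier at B3LYP-D3(BJ)/def2-TZVP to within 0.4 kcal/mol: on a next step of the class computed alike allow for that much.

On this step itself 6.0 kcal/mol with the median added gives 7.8 kcal/mol, 0.0 kcal/mol from the 7.8 kcal/mol at B3LYP-D3(BJ)/def2-TZVP: within that allowance; without the median added the miss is 1.8 kcal/mol; this step is itself among the 104 steps counted.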